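Look at the reaction as drawn, `C[S@:3](=[O:9])[C:2](C)(C)[CH3:7]>>C[S:3][OH:9].C[C:2](C)=[CH2:7]`: the bond H7-O9 has to be made, and the bonds H7-C7 and C2-S3 have to be broken. As drawn, from left to right, this step is a sulfoxide syn elimination.

What are you looking at on the left? One molecule, `C[S@:3](=[O:9])[C:2](C)(C)[CH3:7]`, a sulfoxide. Its sulfur, S3, carries three things as drawn: a methyl group, the oxygen O9 through a double bond, and a tert-butyl group through C2. The drawing also gives S3 a stereo mark, so you are looking at one defined configuration at sulfur.

Now take the tert-butyl group apart. C2 has four single bonds: one to S3 and three to methyl carbons. Which of those three methyl carbons takes part? The labels pick out C7, and among the hydrogens of C7 the one that moves is called H7. The two remaining methyl groups on C2 carry no labels, and they stay single-bonded to C2 on the right-hand side as well. Notice where the reacting atoms stand in the drawing: H7 sits on C7, C7 sits on C2, C2 sits on S3, and S3 bears O9.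

What do you have on the right? Two molecules. One is `[CH2:7]=[C:2](C)C`, isobutene. C7-C2 rises to a double bond there, which makes C7 a methylene end and leaves C2 bearing two methyl groups beside that double bond. The other is `C[S:3][OH:9]`, methanesulfenic acid. In it S3 bears its methyl group and a single bond to O9, and O9 bears the former H7.

The geometries come from B3LYP-D3(BJ)/def2-SVP; the barriers, electronic energies in the gas phase, count from the reactant at its lowest located minimum. At M06-2X/def2-TZVP this step's barrier is 33.9 kcal/mol, at ωB97M-V/def2-TZVP 35.1 kcal/mol: a move by +1.2 kcal/mol. For that change the class's median is +1.6 kcal/mol over 35 steps computed alike; eight of ten lie between +1.1 kcal/mol and +1.9 kcal/mol; this step lies inside that span. A next step of this class computed alike: its barrier at M06-2X/def2-TZVP plus the class's median, give or take 0.5 kcal/mol, is what to expect at ωB97M-V/def2-TZVP: it held in eight of ten or more of these steps. For this step too the sum came within the allowance: 35.5 kcal/mol, 0.4 kcal/mol from its barrier at ωB97M-V/def2-TZVP; taken as it is, the barrier at M06-2X/def2-TZVP misses that at ωB97M-V/def2-TZVP by 1.2 kcal/mol; this step is one of the 35 steps counted.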